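`CC[C:2](C(=O)OC)=[N+:6]=[N-:3].N#C[C:7](C#N)=[CH2:1]`

The ring of atoms in which the bonds change has five members, C2, N6, N3, C1 and C7, and all five stand in the reaction as drawn: `CC[C:2](C(=O)OC)=[N+:6]=[N-:3].N#C[C:7](C#N)=[CH2:1]>>CC[C@:2]1(C(=O)OC)[N:6]=[N:3][CH2:1][C:7]1(C#N)C#N`. The step drawn here, read from left to right, is a 1,3-dipolar cycloaddition of a diazo compound to an alkene.

The left side holds two molecules. The first, `CC[C:2](C(=O)OC)=[N+:6]=[N-:3]`, is a methyl ester whose carbon C2, next to the carbonyl group, also carries an ethyl group and belongs to the diazo unit: C2 is double-bonded to N6, which bears the formal positive charge, and N6 is double-bonded to the terminal N3, which bears the formal negative charge. The second, `N#C[C:7](C#N)=[CH2:1]`, is the alkene, with a carbon-carbon double bond between C7, which carries two cyano groups, and the methylene end C1. The right side holds one molecule, `CC[C@:2]1(C(=O)OC)[N:6]=[N:3][CH2:1][C:7]1(C#N)C#N`, and every atom of the two molecules on the left reappears in it. Two bonds are new on that side. C2-C7 forms between the carbon of the diazo unit and the carbon with the cyano groups, and N3-C1 forms between the terminal nitrogen and the methylene end. C2-N6 drops to a single bond, and C7-C1 drops to a single bond. Neither C2 nor C7 bears a hydrogen on either side, and C1 bears two. The formal charges on N6 and N3 are gone from the product as drawn, and C2 is drawn there with a defined configuration.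

In this class two molecules become one; a reaction energy here is the product side's energy less the reactant side's, taken between the separate, relaxed molecules of the two sides; a single level serves throughout, B3LYP-D3(BJ)/def2-SVP in the gas phase, for geometries and harmonic frequencies too; 298.15 K, every species an ideal gas at 1 atm. This step's reaction energy is -19.8 kcal/mol in electronic energy and -1.9 kcal/mol in free energy: a correction of +17.9 kcal/mol. By itself the entropy term is +15.4 kcal/mol: of two molecules' translation and rotation only one molecule's is left in the product; the remaining +2.5 kcal/mol of the correction comes from zero-point energy and thermal enthalpy. Taking every class together, over 22,021 computed steps in which two molecules become one, none larger than 28 non-hydrogen atoms, around a median of +18.1 kcal/mol, four in five of the corrections lie from +16.1 kcal/mol to +19.7 kcal/mol; for a step whose class is not counted, that gives: electronic reaction energy plus 18.1 kcal/mol, margin 2.0 kcal/mol. That margin comes from the classes counted, most of them cycloadditions, and does not hold for every class: many steps that join two molecules add only about 15 kcal/mol. In this class by itself 719 steps are counted: a median correction of +18.4 kcal/mol, with four in five from +17.2 kcal/mol to +19.5 kcal/mol; this step's own correction lies inside that range. The class's rule gives a further step's reaction energy in free energy as its electronic reaction energy plus 18.4 kcal/mol, give or take 1.2 kcal/mol, as far as that range reaches from the median; both margins are on the correction between the two kinds of energy, neither on the level's own error. This step by the coarser rule: -1.7 kcal/mol, against -1.9 kcal/mol from the calculation, a gap of 0.2 kcal/mol, inside that rule's margin of 2.0 kcal/mol. The class's rule yields -19.8 kcal/mol plus 18.4 kcal/mol, that is -1.4 kcal/mol, and leaves 0.5 kcal/mol to the computed -1.9 kcal/mol: inside the class's margin of 1.2 kcal/mol; on this step the rule by the count of molecules is the closer of the two. This step's electronic reaction energy is better taken from ωB97M-V/def2-TZVP, which on the same geometries gives -27.1 kcal/mol.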